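A: Take the bonds to be made and broken in `C[C:7]([CH3:5])=[CH:8][C-:2](C)[N+:6]#[C:4]c1cc(F)cc(F)c1>>C[C:7](=[CH2:5])/[CH:8]=[C:2](C)\[N:6]=[CH:4]\c1cc(F)cc(F)c1`: H5-C4 forms and H5-C5 breaks.

B: Give me the name of the step, then walk me along the atoms.

A: The step drawn here, read from left to right, is a [1,6] shift of hydrogen from a methyl group, cis to the dipole on the far carbon of the vinyl group, to the nitrile carbon of a C-vinyl nitrile ylide, giving a 2-azatriene.

B: Now the atoms, starting from the hydrogen.

A: H5 sits on C5, a methyl carbon attached to C7. C7 also carries a second methyl group and is double-bonded to C8. C8 is attached to C2, C2 carries a methyl group of its own and is attached to N6, and N6 is attached to C4, the nitrile carbon, which carries the ring with two fluorine atoms.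

B: So the hydrogen has to cross the chain C5, C7, C8, C2, N6, C4, with four atoms between its old carbon and its new one. Show me the charges.

A: The reactant as drawn has a formal minus charge on C2 and a formal plus charge on N6. The product as drawn has no formal charges.

B: The double bonds have to shift as well in that drawing.

A: They do. C5-C7 rises to a double bond, C8-C2 rises to a double bond, C7-C8 drops to a single bond, and N6-C4 drops from a triple to a double bond. C5 is then a methylene end, and C4 bears the former H5 and the ring.

B: Then follow H5 along the path. Set the conventions for me.

A: Two conventions apply from here on. Energies are given in electronic energy at B3LYP-D3(BJ)/def2-SVP in the gas phase and a barrier is counted from the minimum at the reactant end of the path, unless something else is named. Bond orders are Wiberg bond orders in the IAO basis.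

B: Look at H5 between C5 and C4. What do H5-C5 and H5-C4 show at the middle of the stretch in which the bonds change?

A: 50% of the way along the stretch of the path in which the bonds change, the electronic energy at B3LYP-D3(BJ)/def2-SVP in the gas phase lies 7.9 kcal/mol above the minimum at the reactant end of the path; H5-C4 measures 1.67 Å (bond order 0.18), H5-C5 measures 1.16 Å (0.76).

B: Where does the transition state lie?

A: The transition state comes at 63% of the stretch of the path in which the bonds change.

B: How high does it stand?

A: The path has a barrier of 9.8 kcal/mol above the minimum at the reactant end of the path, in electronic energy at B3LYP-D3(BJ)/def2-SVP in the gas phase. Beside it stands a barrier of 14.0 kcal/mol above the minimum at the reactant end of the path, in electronic energy at ωB97M-V/def2-TZVP//B3LYP-D3(BJ)/def2-SVP in the gas phase.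

B: How far have the forming and the breaking bond come at that saddle point, on average?

A: At the transition state the two forming and breaking bonds stand, on average, at 43% of their change in bond order; under 40% counts as early and over 60% as late, so it is central; the per cent of the stretch measures something else, the place on the way. The path runs in one stage.

B: Stay with C4 and C5. Where do H5-C4 and H5-C5 stand near the close of the stretch?

A: 96% of the way along the stretch of the path in which the bonds change, the electronic energy at B3LYP-D3(BJ)/def2-SVP in the gas phase lies 5.2 kcal/mol below the minimum at the reactant end of the path; H5-C4 measures 1.10 Å (bond order 0.86), H5-C5 measures 1.96 Å (0.05). The path goes on beyond the point at 96% of that stretch: the energy there is still 14.6 kcal/mol above the minimum at the product end of the path. The step has a -19.8 kcal/mol reaction energy between the minima at the two ends of the path, in electronic energy at B3LYP-D3(BJ)/def2-SVP in the gas phase.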